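We start with what the forecaster had on the board: the two structures, the bonds that change, the level and the medium. It had no number from the calculation, and that is the position we take up first. Here is the step as drawn: `CC(=O)/[CH:1]=[N+:4](\C)[CH2-:2].CC(=O)O[CH:3]=[CH2:6]>>CC(=O)O[C@@H:3]1[CH2:2][N:4](C)[C@@H:1](C(C)=O)[CH2:6]1`. As drawn, from left to right, this step is a 1,3-dipolar cycloaddition of an azomethine ylide to an alkene. Partner A is `[CH2-:2]/[N+:4](C)=[CH:1]/C(C)=O`, which bears C1, C2 and N4, and partner B is `[CH2:6]=[CH:3]OC(C)=O`, which bears C3 and C6.

Let us read the drawing together. C1 carries the acetyl group, N4 carries a methyl group, and C2 is a bare methylene end. In partner B, C3 carries the acetoxy group and C6 is the terminal carbon. Two new bonds form, C1-C6 and C2-C3, and C6-C3 and C1-N4 each drop to a single bond. The product holds a five-membered ring with one nitrogen in it.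

What would somebody make of this with no numbers? The forecaster reasoned that the acetyl group on C1 should pull electron density out of partner A. It expected partner A to act as the acceptor toward the double bond of partner B. The forecaster thought that the richest position of that double bond would be C6. From that polarity it expected C1-C6 to do the early bonding. The forecaster expected C2-C3 to trail, with a length noticeably above that of C1-C6. The forecaster judged that partner B should be a sluggish partner because its oxygen substituent would raise its empty orbital. It concluded that the barrier should show this sluggishness. The forecaster reasoned that the step should be strongly exothermic because two sigma bonds and a ring would form. It reasoned that the transition state should therefore lie early, with both forming bonds still long.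

Now we turn to the calculation. Energies are given in electronic energy at ωB97M-V/def2-TZVP//B3LYP-D3(BJ)/def2-SVP in the gas phase and a barrier is counted from the separated molecules, unless something else is named. Along the path the bonds change in one stage. For the step as a whole we write down a reaction energy that comes to -61.8 kcal/mol between the separate, relaxed molecules of the two sides, in electronic energy at ωB97M-V/def2-TZVP//B3LYP-D3(BJ)/def2-SVP in the gas phase. How high is the pass on the way there? On the geometries optimised at B3LYP-D3(BJ)/def2-SVP, the saddle point's and those of the minima on both sides, the barrier in electronic energy above the separated molecules in the gas phase comes to 8.4 kcal/mol at B3LYP/6-31G(d), 2.2 kcal/mol at M06-2X/6-311+G(d,p) and 3.7 kcal/mol at ωB97M-V/def2-TZVP. The blind forecast of 12.5 kcal/mol for the barrier in electronic energy above the separated molecules at ωB97M-V/def2-TZVP//B3LYP-D3(BJ)/def2-SVP in the gas phase came out 8.8 kcal/mol too high.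

What does it cost each partner to reach that geometry? The electronic distortion energy of partner A at B3LYP-D3(BJ)/def2-SVP in the gas phase, 10.1 kcal/mol, is larger than that of partner B, 7.4 kcal/mol. Set against that stands an electronic interaction energy of -17.0 kcal/mol between the two distorted partners at the transition state at B3LYP-D3(BJ)/def2-SVP in the gas phase. Next come the frontier orbitals of the two partners. The gap from the HOMO of partner A to the LUMO of partner B at B3LYP-D3(BJ)/def2-SVP, 4.7 eV, is smaller than the gap from the HOMO of partner B to the LUMO of partner A at B3LYP-D3(BJ)/def2-SVP, 5.5 eV. Judged by these gaps at this level, the guess that partner A would act as the acceptor does not hold.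

Now we draw the new bonds. As a yardstick we write down C1-C6 measuring 1.56 Å at the product end of the path and C2-C3 measuring 1.56 Å. Moving to the transition state, the optimised structure has C1-C6 measuring 2.41 Å at the transition state. The forecast of 2.20 Å for C1-C6 came out 0.21 Å too short. Next to it we write C2-C3 measuring 2.26 Å. The forecast of 2.45 Å for C2-C3 came out 0.19 Å too long. C2-C3 at the transition state, 2.26 Å, is shorter than C1-C6, 2.41 Å.

We now change the ruler: the bond orders are of Wiberg's kind, in the IAO basis and the charges are IAO charges, at B3LYP-D3(BJ)/def2-SVP. At the transition state we find C1-C6 with a bond order of 0.28 at the transition state and C2-C3 with a bond order of 0.33. Beside them we write C6-C3 with a bond order of 1.56 and C2-N4 with a bond order of 1.36. How far does that carry the two forming bonds? C1-C6 stands at 29% of its change in bond order, and C2-C3 stands at 34% of its change in bond order. On average the two forming bonds stand at 32% of their change in bond order, alongside a synchronicity of 0.91 at the transition state. As to the place of the saddle point on the path, the blind forecast that the transition state would be early holds: the saddle point is early.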